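Which bonds have to be made and which broken? The answer stands in the reaction as drawn: `O=[C:6]1[CH2:2][C@@:5](c2ccncc2)(C(F)(F)F)[O:8]1>>O=[C:6]=[O:8].FC(F)(F)[C:5](c1ccncc1)=[CH2:2]`. Two bonds break, C2-C6 and C5-O8. No new bond forms between atoms not yet joined. C2 and C5 are neighbours already, and so are O8 and C6. C2-C5 rises to a double bond, and O8-C6 rises to a double bond.

What does the reactant look like? It is a neutral molecule with a four-membered ring. Going round that ring from the carbonyl carbon C6, one meets the methylene carbon C2, then the quaternary carbon C5, then the ring oxygen O8, which closes back on C6. C6 carries a second oxygen as a carbonyl group, so the ring is a cyclic ester, a lactone. C5 carries two substituents beside its ring bonds: a trifluoromethyl group and a six-membered ring of five carbons and one nitrogen, attached through the carbon para to that nitrogen. With four different groups around it, C5 is a stereocentre.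

Where do the atoms end up? C6 leaves with both its oxygens, the carbonyl oxygen and O8, as carbon dioxide. C2 and C5 remain as an alkene with a methylene end at C2. C5 now has three neighbours, and the stereocentre is gone. The trifluoromethyl group and the nitrogen-containing ring stay on C5 as they were, and none of their bonds is among those that change. One molecule thus gives two, and the four ring atoms split into two pairs, C2 with C5 and C6 with O8.

How high is the barrier of this step? Each number in a solvent rests on single points at the gas-phase geometries, in electronic energy at B3LYP-D3(BJ)/def2-SVP, and is set against the gas phase; the barrier is counted from the minimum at the reactant end of the path; up to 0.5 kcal/mol counts as about the same. The calculation finds a barrier of 40.1 kcal/mol in the gas phase.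

Acetonitrile lowers the barrier by 0.8 kcal/mol in the conductor-like model and lowers it by 0.5 kcal/mol in SMD: the second counts as about the same as in the gas phase. Toluene lowers the barrier by 0.4 kcal/mol in the conductor-like model and lowers it by 0.2 kcal/mol in SMD: both count as about the same as in the gas phase. Acetonitrile and toluene leave the barrier about where the other does, 0.4 kcal/mol apart, both in the conductor-like model.

Which atoms carry the change in this step? Charges are IAO charges. The labelled atoms are the methylene carbon C2, the ring carbon C5 that bears the trifluoromethyl group and the nitrogen-containing ring, the carbonyl carbon C6 and the ring oxygen O8: C2-C6 and C5-O8 break, and C2-C5 and O8-C6 each rise to a double bond. At the transition state the labelled atoms bear 0.25 e more charge, signs aside, than at the reactant end of the path. Take 100 steps computed alike whose labelled atoms bear over 0.10 e more charge, signs aside, at the transition state: acetonitrile in the conductor-like model lowers the barrier in 64 of them, leaves it about the same in 20 and raises it in 16; this step is among the 64 with the lower barrier; in SMD acetonitrile leaves this step's barrier about the same.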